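At the reactant end of the path the molecule is `C[C@:3]12C[C@H](C3CC3)[C@H:5]([CH:7]=[N:9]1)[N:2]=[N:4]2`, a bicycle whose two bridgehead atoms are C3, which carries the methyl group, and C5. Three bridges of two atoms each join these bridgeheads. One consists of N2 and N4, linked by a double bond. A second consists of C7 and N9, also linked by a double bond. The third consists of two saturated carbons: the methylene group and the ring carbon that bears the cyclopropyl group. The last two bridges and the bridgeheads make up a six-membered ring.

The products as drawn are `C[C:3]1=[N:9][CH:7]=[CH:5][C@@H](C2CC2)C1` and `[N:2]#[N:4]`. The nitrogen bridge leaves as a molecule of its own, and the six-membered ring stays. Reading the two ends of the reaction against each other gives the list of changes. C3-N4 breaks, and N2-C5 breaks. N4-N2 rises to a triple bond. C3-N9 rises to a double bond, and C5-C7 rises to a double bond. C7-N9 drops to a single bond. The methyl group and the cyclopropyl group keep their bonds.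

By bond order is meant the Wiberg bond order in the IAO basis. Two questions are open for this case. Where along the path does the transition state lie? And do C3-N4 and N2-C5 change together or one after the other?

Barriers are counted from the minimum at the reactant end of the path; unless something else is named they are given in electronic energy, in the gas phase, at B3LYP-D3(BJ)/def2-SVP. On the climb, the features to look at in the molecule are the two bonds that tie the nitrogen bridge to its bridgeheads, each with its length and bond order. There, at 25% of the stretch of the path in which the bonds change the electronic energy at B3LYP-D3(BJ)/def2-SVP in the gas phase is 7.2 kcal/mol above the minimum at the reactant end of the path, with C3-N4 at 1.80 Å (bond order 0.58), N2-C5 at 1.82 Å (0.60).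

The saddle point is the next place to look. In the calculation, the transition state lies at 27% of the stretch of the path in which the bonds change, and judged by how far the bond changes have come, the transition state is early. The climb to this saddle point comes out as a barrier of 7.3 kcal/mol in electronic energy above the minimum at the reactant end of the path at B3LYP-D3(BJ)/def2-SVP in the gas phase. Beside it stands a barrier of 10.8 kcal/mol in electronic energy above the minimum at the reactant end of the path at ωB97M-V/def2-TZVP//B3LYP-D3(BJ)/def2-SVP in the gas phase.

Now the second question, on the two bonds to the bridge. In the computed path, along the path N2-C5 and C3-N4 change together, and N2-C5 and C3-N4 are about equally far along at the transition state. As for the profile, the path runs in one stage.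

Beyond the saddle point, the distances to look at are again those between the nitrogen unit and the two former bridgeheads, now close to the product end of the stretch. Here, at 95% of the stretch of the path in which the bonds change the electronic energy at B3LYP-D3(BJ)/def2-SVP in the gas phase is 20.0 kcal/mol below the minimum at the reactant end of the path, with C3-N4 at 2.46 Å (bond order 0.05), N2-C5 at 2.50 Å (0.06).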